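`c1ccc(C/[CH:2]=[CH:4]/[CH2:6][O:8][CH:1]=[CH2:3])cc1`

The ring in which the bonds change has six atoms, C1, C3, C2, C4, C6 and O8, and at the transition state it is a chair. In the reactant, `[CH2:3]=[CH:1][O:8][CH2:6]/[CH:4]=[CH:2]/Cc1ccccc1`, these atoms form an open chain whose two ends are C3 and C2. With labels the molecule reads `c1ccc(C/[CH:2]=[CH:4]/[CH2:6][O:8][CH:1]=[CH2:3])cc1`. The chain begins at the methylene end C3, which is doubly bonded to C1. C1 carries one hydrogen and is joined to the ether oxygen O8. On the other side of O8 stands the methylene carbon C6, which is joined to C4, and C4 is doubly bonded to C2. This second double bond is drawn trans. C4 and C2 each carry one hydrogen. The one substituent on the chain is a benzyl group on C2, whose methylene carbon links that reacting atom to the phenyl ring.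

The whole change is drawn as `c1ccc(C/[CH:2]=[CH:4]/[CH2:6][O:8][CH:1]=[CH2:3])cc1>>c1ccc(C[C@H:2]([CH2:3][CH:1]=[O:8])[CH:4]=[CH2:6])cc1`. Between the two chain ends, C3-C2 forms as a new bond, and O8-C6 breaks. C1-O8 rises to a double bond, and C6-C4 rises to a double bond. C3-C1 drops to a single bond, and C4-C2 drops to a single bond. Reactant and product are isomers.

The product, `C=C[C@@H](CC=O)Cc1ccccc1`, is an open-chain aldehyde, labelled `c1ccc(C[C@H:2]([CH2:3][CH:1]=[O:8])[CH:4]=[CH2:6])cc1`. O8 is now the carbonyl oxygen of the aldehyde group at C1, and C3 is a methylene carbon between C1 and C2. C4 and C6 make up a vinyl group, with C6 as its methylene end. The benzyl group stays on C2, with its phenyl ring drawn unchanged. C2, a doubly bonded carbon in the reactant, is a stereocentre in the product, bearing one hydrogen, the benzyl group, the vinyl group and the arm that ends in the aldehyde.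

This reaction's class has a card, which rests on 55 reactions of our own computing; each is, as drawn, a Claisen-type [3,3]-sigmatropic rearrangement of an allyl vinyl or allyl aryl ether, sulfide or amine, and has a path that joins its two ends; all of them are computed here along the path that passes through a chair-shaped saddle point, start from a 6-substituted allyl vinyl ether, and vary in the (E) group on the end carbon of the allyl part. At ωB97M-V/def2-TZVP//B3LYP-D3(BJ)/def2-SVP in the gas phase, all energies are electronic; a barrier counts from the minimum at the reactant end of the path. From 31.0 kcal/mol to 32.4 kcal/mol run the middle eight tenths of the card's barriers; the median of all is 31.7 kcal/mol. The card's test on itself: each member is left out in turn and given the median of the others; the mean absolute error is 0.4 kcal/mol, and 100% of the estimates lie within two kcal/mol. For this reaction the estimate, the median of the other members, is 31.7 kcal/mol. The calculation gives a barrier of 32.1 kcal/mol. That lies inside the span of the card's middle eight tenths. The estimate missed by 0.4 kcal/mol, too low; that is about as large as the card's mean error of 0.4 kcal/mol. At the saddle point, for C3-C2 eight of ten of the card's reactions have 2.33 Å to 2.39 Å, the card estimates 2.37 Å, and the calculation gives 2.36 Å; for O8-C6 eight of ten of the card's reactions have 1.92 Å to 2.02 Å, the card estimates 1.97 Å, and the calculation gives 1.94 Å. Judged by how far the bond changes have come, the transition state is central.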